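In `COC[CH2:6][C:5][O:9]C>>COC/[CH:6]=[CH:5]\[O:9]C` one bond has to be made, H6-C5, and one has to be broken, H6-C6. C5 starts with two neighbours, C6 and O9, and carries no hydrogen. C6 starts with H6, a second hydrogen and the methylene carbon that carries the other methoxy group. With H6 moved across, C6-C5 rises to a double bond.

The step drawn here, read from left to right, is a 1,2-shift of hydrogen in a singlet carbene.

How high is the saddle point that H6 has to pass on its way from C6 to C5? And how far does that height depend on which kind of energy a chemist chooses to quote? Those are the questions for anyone handed one number and told it is the barrier.

Energies are given in electronic energy at ωB97M-V/def2-TZVP//B3LYP-D3(BJ)/def2-SVP in the gas phase, unless something else is named, and a barrier is counted from the reactant at its lowest located minimum. For the shift of H6 the calculation gives a barrier of 22.5 kcal/mol in electronic energy above the reactant at its lowest located minimum at ωB97M-V/def2-TZVP//B3LYP-D3(BJ)/def2-SVP in the gas phase. Now bring in the vibrations: the same saddle point carries a barrier of 20.1 kcal/mol in electronic energy with zero-point energy above the reactant at its lowest located minimum at ωB97M-V/def2-TZVP//B3LYP-D3(BJ)/def2-SVP in the gas phase.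

The enthalpy of activation is the heat the reactant has to take up, at constant pressure, to reach the saddle point. For this step the climb stands at a barrier of 20.0 kcal/mol in enthalpy above the reactant at its lowest located minimum at ωB97M-V/def2-TZVP//B3LYP-D3(BJ)/def2-SVP in the gas phase.

Next is the quantity I plan a reaction around, free energy with every mode treated as harmonic, which comes to a barrier of 19.9 kcal/mol in free energy (harmonic, 1 atm) above the reactant at its lowest located minimum at ωB97M-V/def2-TZVP//B3LYP-D3(BJ)/def2-SVP in the gas phase. Handling the low modes after Grimme gives a barrier of 20.2 kcal/mol in free energy (low modes after Grimme, 1 atm) above the reactant at its lowest located minimum at ωB97M-V/def2-TZVP//B3LYP-D3(BJ)/def2-SVP in the gas phase.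

The standard state is the last thing to change. Harmonic modes at that other standard state give a barrier of 19.9 kcal/mol in free energy (harmonic, 1 M) above the reactant at its lowest located minimum at ωB97M-V/def2-TZVP//B3LYP-D3(BJ)/def2-SVP in the gas phase. Low modes after Grimme at that standard state give a barrier of 20.2 kcal/mol in free energy (low modes after Grimme, 1 M) above the reactant at its lowest located minimum at ωB97M-V/def2-TZVP//B3LYP-D3(BJ)/def2-SVP in the gas phase.

Where does the step lead? The product `C[O:9]/[CH:5]=[CH:6]\COC` has the former H6 on C5. The step has a -41.1 kcal/mol reaction energy in electronic energy between the minima at the two ends of the path at B3LYP-D3(BJ)/def2-SVP in the gas phase. The step shows a -37.9 kcal/mol reaction energy in electronic energy between the minima at the two ends of the path at ωB97M-V/def2-TZVP//B3LYP-D3(BJ)/def2-SVP in the gas phase.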